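In this case from the chemistry of diazo ketones, the groups around the reacting atoms can be read directly from the drawing: `CC[C@@H:8](CC(=O)OC)[C:2](=O)[CH:9]=[N+:5]=[N-:1]>>CC[C@@H:8](CC(=O)OC)[CH:9]=[C:2]=O.[N:5]#[N:1]`. C2 is the ketone carbon; it carries the carbonyl oxygen and stands between C8 and C9. C9 bears one hydrogen and the diazo group, in which N5 is the central nitrogen with the formal positive charge and N1 the terminal nitrogen with the formal negative charge. C8 is a stereocentre bearing hydrogen, an ethyl group, C2 and a methylene carbon that leads on to a methyl ester. The ester group is joined to C8 through that methylene, and none of its bonds stands among those that change.

Reading across the arrow, the right-hand side holds two species, dinitrogen and a ketene. The nitrogen pair has left C9, so C9-N5 breaks, and N5-N1, drawn as a double bond on the left, rises to a triple bond. C8 stands on C9 on the right, so C8-C2 breaks and C8-C9 forms: the carbon with the ethyl group and the ester arm has shifted to the neighbouring carbon. This is the skeletal change of a Wolff rearrangement. C2 keeps its oxygen, and C2-C9 rises to a double bond, which gives the ketene unit, with C9 bearing hydrogen and C8. On the drawing, then, one step holds one bond formed, two bonds broken and two bonds raised in order. What the drawing leaves open is the timing of these changes, and this discussion leaves it open as well. How high the barrier of this step stands is a question for the calculation.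

Each number in a solvent rests on single points at the gas-phase geometries, in electronic energy at B3LYP-D3(BJ)/def2-SVP, and is set against the gas phase; the barrier is counted from the minimum at the reactant end of the path; up to 0.5 kcal/mol counts as about the same. For the step as drawn, the calculation gives a barrier of 41.9 kcal/mol in the gas phase. That saddle point lies on the path between the diazo ketone at one end and the ketene with dinitrogen at the other. In acetonitrile the conductor-like model raises the barrier by 0.2 kcal/mol and SMD raises it by 0.8 kcal/mol: the first counts as about the same as in the gas phase. In toluene the conductor-like model raises the barrier by 0.1 kcal/mol and SMD raises it by 1.0 kcal/mol: the first counts as about the same as in the gas phase. Between the two solvents in the conductor-like model the barrier differs by 0.1 kcal/mol, which counts as about the same. By charge is meant the IAO charge. The labelled atoms are C8, C2 and C9 of the carbon chain and N5 and N1 of the diazo group; at them C8-C9 forms, C8-C2 and C9-N5 break, C2-C9 rises to a double bond and N5-N1 rises to a triple bond. The labelled atoms bear 0.34 e less charge, whatever its sign, at the transition state than at the reactant end of the path. In every 100 steps computed alike whose labelled atoms bear over 0.10 e less charge, signs aside, at the transition state, acetonitrile in the conductor-like model lowers the barrier in 31, raises it in 33 and leaves it about the same in 36: this step belongs to the 36 with about the same barrier; in SMD acetonitrile raises this step's barrier. On the same geometries the more reliable ωB97M-V/def2-TZVP gives this step a gas-phase barrier of 32.3 kcal/mol.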